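The ring of atoms in which the bonds change can be traced on the reaction as drawn: `C1CO[B:7]([CH2:9][CH:5]=[CH2:4])O1.CCC[CH:3]=[O:8]>>CCC[C@@H:3]([CH2:4][CH:5]=[CH2:9])[O:8][B:7]1OCCO1`. The step drawn here, read from left to right, is an allylboration of an aldehyde. At the saddle point that ring has six atoms, which run B7, O8, C3, C4, C5, C9 and back to B7, and the calculation gives it the shape of a boat.

The two molecules can be taken one at a time. The boron partner is `[CH2:4]=[CH:5][CH2:9][B:7]1OCCO1`. Its boron atom, B7, stands in a five-membered ring of boron, two oxygens and a two-carbon bridge, and the third bond of B7 goes to the allyl group. That group is a plain three-carbon chain: C9 is a methylene joined to boron, C5 bears one hydrogen, and C4 is the terminal methylene of the double bond. The other partner is butanal, `CCC[CH:3]=[O:8]`. Its carbonyl carbon, C3, bears a hydrogen and a propyl group, and its carbonyl oxygen is O8.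

The product is `[CH2:9]=[CH:5][CH2:4][C@H:3](CCC)[O:8][B:7]1OCCO1`. Reading across the arrow, two bonds form and one breaks. C4-C3 forms, and this new bond ties the allyl chain to the former carbonyl carbon. B7-O8 forms, and this new bond ties the boron atom to the former carbonyl oxygen. C9-B7 breaks, and the allyl chain leaves boron.

Three further bonds change within the ring. C5-C9 rises to a double bond. C4-C5 drops to a single bond. O8-C3 drops to a single bond. The allyl chain has therefore changed its point of attachment: it entered through C9 on boron and ends up joined through C4 to carbon, with C9 as the new terminal methylene.

In the product, C3 carries four different groups: a hydrogen, the propyl group, the allyl chain and the oxygen O8, and it is drawn with a defined configuration. B7 keeps its five-membered ring and now has three oxygens around it.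

Energies are electronic, at B3LYP-D3(BJ)/def2-SVP in the gas phase, counted from the complex of the two partners; how far a bond has come means the share made of its change in Wiberg bond order between the path's two ends. The step has a barrier of 15.6 kcal/mol and a reaction energy of -32.6 kcal/mol. The saddle point has C4-C3 at 2.25 Å (bond order 0.32), B7-O8 at 1.53 Å (bond order 0.73) and C9-B7 at 1.77 Å (bond order 0.66). There the three forming and breaking bonds have come 42% of their way on the mean; in its class, 67 steps computed alike, the median is 38% and eight of ten lie between 29% and 45%: this step lies inside that span. Of these steps the half with a reaction energy of -36.4 kcal/mol or under has its saddle points at a median of 34%, the other half at 43%: in this class the bonds have come less far at the saddle points of the more downhill steps; this step is of the less downhill half. Its class beside two others computed alike, in the order of their median reaction energies; each gives that median and the median of how far the bonds have come at the saddle points: this step's own class, 67 steps: -36.4 kcal/mol, 38%; 415 steps of the kind a 1,3-dipolar cycloaddition of a nitrone to an alkene: -20.9 kcal/mol, 39%; 71 steps of the kind a 1,3-dipolar cycloaddition of nitrous oxide to an alkene: +0.9 kcal/mol, 42%. A next step of this step's class has 9 points to allow for around the class's median: eight of ten or more of its steps keep within that; less far the more downhill that next step is. At the more reliable ωB97M-V/def2-TZVP the median reaction energy for the 1,3-dipolar cycloaddition of nitrous oxide to an alkene would be about -5 kcal/mol in place of +0.9 kcal/mol, so over half of the steps counted for it are downhill, not uphill.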